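Is the transition state of this step even between its two new bonds, or lopsided?

The reaction as drawn: `c1cc(ccc1N(C[C:4]#[CH:5])Cc1ccc2nc(nc(c2c1)O)C)C(NCc1scnc1)=O.C1CCC(CC1)[N:3]=[N+:7]=[N-:2]>>c1(CN(c2ccc(C(NCc3cncs3)=O)cc2)C[c:4]2[cH:5][n:3](C3CCCCC3)[n:7][n:2]2)ccc2c(c1)c(O)nc(C)n2`

As drawn, the step is a cycloaddition of an azide to a terminal alkyne that gives the 1,4-triazole.

Reading the labels with care: in the substrate, C4 and C5 are the two alkyne carbons, joined by a triple bond. C5 is the terminal carbon and carries only hydrogen. C4 carries a methylene group, and that methylene is bonded to a tertiary amine nitrogen, which also holds an aryl ring bearing an amide and a second methylene leading to a fused ring system. In the cyclohexyl azide the nitrogen chain runs N3, N7, N2. N3 carries the cyclohexyl ring, N7 is the middle nitrogen with the formal plus charge, and N2 is the terminal nitrogen with the formal minus charge. N3-N7 and N7-N2 are both drawn as double bonds.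

C5-N3 forms, joining the terminal alkyne carbon to the substituted nitrogen. C4-N2 forms, joining the inner alkyne carbon to the terminal nitrogen. Every atom of both reactants stays in the product, which holds a new five-membered ring.

Open points: how long are the two new bonds at the saddle point, and are they equal? What do the old multiple bonds look like there? How large is the barrier, and where does the step land?

A note for the numbers below: GFN2-xTB provided the Wiberg bond orders and the charges. The neural network potential OrbMol v2 yielded structures and energies. The potential imitates ωB97M-V/def2-TZVPD. Energies and geometries both carry a correction from a small network taught on like steps at the potential's target DFT level.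

Even or lopsided, then, by length? C5-N3 at the saddle, 2.14 Å, and C4-N2, 2.15 Å, are about the same. For comparison, the new ring has C5-N3 at 1.35 Å at the end of the path and C4-N2 measuring 1.36 Å at the product end.

And by bond order? The saddle point has C5-N3 with a bond order of 0.25 at the transition state and C4-N2 with a bond order of 0.26. The old alkyne link appears as C5-C4 with a bond order of 2.59. The azide chain has N3-N7 with a bond order of 1.48 and N7-N2 with a bond order of 2.07.

Now the energies. The zero is the separated molecules, with gas-phase electronic energy.

The computation returns a 14.4 kcal/mol barrier. On the product side stands an energy of reaction of -80.8 kcal/mol, between the separate, relaxed molecules of the two sides. One starting conformer lies behind the barrier.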